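The reactant `COC(=O)[C:4]1=[C:7](OC(C)=O)[CH2:9][N:2]=[N:6][CH2:8]1` bears a methyl ester group on C4 and an acetoxy group on C7, and the methylene carbons C8 and C9 stand next to these two ring carbons. The reaction as drawn is `COC(=O)[C:4]1=[C:7](OC(C)=O)[CH2:9][N:2]=[N:6][CH2:8]1>>COC(=O)[C:4]([C:7](OC(C)=O)=[CH2:9])=[CH2:8].[N:2]#[N:6]`. As drawn, from left to right, this step is a retro-Diels-Alder loss of dinitrogen from a 3,6-dihydropyridazine to a diene. The reactant is a six-membered ring of four carbons and two nitrogens. C8 links C4 to N6, and C9 links C7 to N2. The carbonyl carbon of the ester group is bonded directly to C4, and C7 holds its acetoxy group through an oxygen. C8 and C9 each carry two hydrogens. The product side has two molecules, the open-chain diene `[CH2:9]=[C:7](OC(C)=O)[C:4](=[CH2:8])C(=O)OC` and dinitrogen `[N:2]#[N:6]`. Two bonds break, C9-N2 and C8-N6, and the ring opens. No pair of atoms unbonded in the reactant is bonded in the products. C9-C7 rises to a double bond, and C4-C8 rises to a double bond. C7-C4 drops to a single bond and joins the two alkene units of the diene. N6-N2, a double bond in the ring, is the triple bond of dinitrogen on the product side. All energies are electronic energies in the gas phase; a reaction energy is the difference between the separate, relaxed molecules of the two sides; one set of geometries, optimised at B3LYP-D3(BJ)/def2-SVP, serves both levels. At B3LYP-D3(BJ)/def2-SVP this step's reaction energy is -27.4 kcal/mol; at B3LYP-D3(BJ)/def2-TZVP it is -33.4 kcal/mol; that is a shift of -6.0 kcal/mol. Among the 345 steps counted for this class, the same change of level shifts the reaction energy by -6.1 kcal/mol in the median, by -6.6 kcal/mol to -5.5 kcal/mol in eight of ten; among those counted, this step lies inside that span. Given a further step of the class, take 6.1 kcal/mol off its reaction energy at B3LYP-D3(BJ)/def2-SVP to estimate the one at B3LYP-D3(BJ)/def2-TZVP; the margin is 0.6 kcal/mol (how far the span above reaches from its median); the margin is on the shift between the two levels alone, not on how accurate either level is. This step by the rule: -27.4 kcal/mol less 6.1 kcal/mol comes to -33.5 kcal/mol, against -33.4 kcal/mol at B3LYP-D3(BJ)/def2-TZVP; 0.1 kcal/mol apart, inside the margin.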